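The bonds that have to be made and broken stand in this step: `C[N+:4](C)(C)[N-:5][C:3](=[O:2])[c:8]1ccccc1Cl>>C[N:4](C)C.Clc1cccc[c:8]1[N:5]=[C:3]=[O:2]`. C8-N5 has to form. C8-C3 has to break. N5-N4 has to break. The step drawn here, read from left to right, is a Curtius-type rearrangement of an N-acyl aminimide, the carbon group passing from the acyl carbon to nitrogen as the tertiary amine leaves.

I read the left side atom by atom. N4 carries three methyl groups and a formal plus charge. N5 carries a formal minus charge and is bonded to N4 and C3. C3 holds O2 in a carbonyl group and is bonded to the ring carbon C8. The ring has six carbons, and a chlorine stands on a neighbour of C8.

Now the right side. The amine `C[N:4](C)C` stands alone, with N4 in it. N4 keeps its three methyl groups. The second product is `[O:2]=[C:3]=[N:5][c:8]1ccccc1Cl`. There C8 is bonded to N5, and C3-N5 rises to a double bond. C3 stays bonded to O2. The chlorine stays on its ring carbon. So C8 has to change partners, from C3 to N5, and N5 has to give up N4. That settles what moves.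

How the path runs is open, so I go to the calculation. What follows is electronic energy at B3LYP-D3(BJ)/def2-SVP in the gas phase wherever nothing else is named, with each barrier counted from the minimum at the reactant end of the path. The bond orders are of Wiberg's kind, in the IAO basis.

I watch three bonds along the path: C8-N5, C8-C3 and N5-N4. At 1% of the stretch of the path in which the bonds change the electronic energy at B3LYP-D3(BJ)/def2-SVP in the gas phase is 8.2 kcal/mol above the minimum at the reactant end of the path, with C8-N5 at 2.29 Å (bond order 0.03), C8-C3 at 1.55 Å (0.90), N5-N4 at 1.58 Å (0.87).

How high is the top of the climb? The calculation gives a 30.3 kcal/mol barrier in electronic energy above the minimum at the reactant end of the path at B3LYP-D3(BJ)/def2-SVP in the gas phase. Beside it stands a 34.9 kcal/mol barrier in electronic energy above the minimum at the reactant end of the path at ωB97M-V/def2-TZVP//B3LYP-D3(BJ)/def2-SVP in the gas phase.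

Where does the transition state lie? The transition state lies at 41% of the stretch of the path in which the bonds change.

How far have the bond changes come there? Judged by how far the bond changes have come at the transition state, 48% on average (under 40% early, over 60% late), the transition state is central; the per cent of the stretch says where it lies on the way, which is another measure.

Which stands further along there, N5-N4 or C8-N5? At the transition state, C8-N5 is less advanced than N5-N4.

And N5-N4 beside C8-C3? N5-N4 is further along than C8-C3 at the transition state.

Do the three bonds change together, or one after the other? Along the path C8-N5 lags behind N5-N4, and along the path N5-N4 changes before C8-C3.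

At what point does each bond reach half of its change? N5-N4 reaches half of its change at 30% of the stretch of the path in which the bonds change, C8-N5 reaches half of its change at 49% of that stretch, and C8-C3 reaches half of its change at 49% of that stretch.

Now C8 again, between C3 and N5, and N4. At 51% of the stretch of the path in which the bonds change the electronic energy at B3LYP-D3(BJ)/def2-SVP in the gas phase is 27.3 kcal/mol above the minimum at the reactant end of the path, with C8-N5 at 1.74 Å (bond order 0.58), C8-C3 at 1.71 Å (0.46), N5-N4 at 2.28 Å (0.13).

There, at 51% of that stretch the path is not yet at its end: the energy there lies 60.9 kcal/mol above the minimum at the product end of the path. The whole step comes out as a reaction energy in electronic energy between the minima at the two ends of the path at B3LYP-D3(BJ)/def2-SVP in the gas phase that comes to -33.6 kcal/mol.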